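We begin at the reactant end of the path, with the two partners as drawn. Here is the whole step on the board, and I want you to read it from left to right with the labels in view: `CC[N+:6](=[CH2:3])[O-:2].CCOC(=O)C[C:7]#[CH:1]>>CCOC(=O)C[C:7]1=[CH:1][CH2:3][N:6](CC)[O:2]1`. As drawn, from left to right, this step is a 1,3-dipolar cycloaddition of a nitrone to an alkyne.

Take the partner `CC[N+:6](=[CH2:3])[O-:2]` and put your finger on C3. You see a methylene end, doubly bonded to N6. N6 carries a positive formal charge and an ethyl group, and it is also joined to O2, which carries a negative formal charge. So you have three atoms in a row, C3, N6 and O2, with the charges on N6 and O2.

Now turn to the partner `CCOC(=O)C[C:7]#[CH:1]`. C1 and C7 share the triple bond. C1 carries a hydrogen, and C7 carries a methylene group that leads on to the ethyl ester group.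

Next, put the product beside them: `CCOC(=O)C[C:7]1=[CH:1][CH2:3][N:6](CC)[O:2]1`. It holds a five-membered ring. Walk round it and you pass O2, N6, C3, C1 and C7, then come back to O2. Two bonds form: C3-C1 joins the methylene end of one partner to the hydrogen-bearing carbon of the other, and O2-C7 joins the oxygen to the carbon with the ester side chain. C3-N6 drops to a single bond. C1-C7 is drawn triple in the one partner and double in the product. N6 now has three single bonds, to C3, to O2 and to the ethyl group, and the drawing shows no formal charge on N6 or O2.

Two conventions now, for everything that comes. Unless something else is named, barriers are counted from the complex of the two partners and given in electronic energy, in the gas phase, at B3LYP-D3(BJ)/def2-SVP. By bond order is meant the Wiberg bond order in the IAO basis.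

So, where does the transition state lie? In the calculation, 40% of the stretch of the path in which the bonds change lies before the transition state. Keep your eye on C3 and C1, and on O2 and C7. 40% of the way along the stretch of the path in which the bonds change, the electronic energy at B3LYP-D3(BJ)/def2-SVP in the gas phase lies 14.7 kcal/mol above the complex of the two partners; C3-C1 measures 2.16 Å (bond order 0.36), O2-C7 measures 2.16 Å (0.29).

How high is the barrier? The climb comes out as a 14.7 kcal/mol barrier above the complex of the two partners, in electronic energy at B3LYP-D3(BJ)/def2-SVP in the gas phase. Beside that value stands a 17.6 kcal/mol barrier above the complex of the two partners, in electronic energy at ωB97M-V/def2-TZVP//B3LYP-D3(BJ)/def2-SVP in the gas phase.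

And is this transition state early or late? Early or late is judged here by the bond orders: on average the two forming bonds have come 32% of their way at the transition state (early under 40%, late over 60%), which makes it early; the place on the way, in per cent of the stretch, is a second measure. The path has a single stage.

How do C3-C1 and O2-C7 stand near the close of the stretch? 98% of the way along the stretch of the path in which the bonds change, the electronic energy at B3LYP-D3(BJ)/def2-SVP in the gas phase lies 33.7 kcal/mol below the complex of the two partners; C3-C1 measures 1.56 Å (bond order 0.98), O2-C7 measures 1.47 Å (0.95). From the point at 98% of that stretch the energy has 8.3 kcal/mol yet to fall to the minimum at the product end of the path. The step as a whole has a -42.0 kcal/mol reaction energy between the minima at the two ends of the path, in electronic energy at B3LYP-D3(BJ)/def2-SVP in the gas phase.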